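`CS[C:4](=[S:2])[O:3][C@@H:1](C=O)[CH2:7]c1ccco1>>CS[C:4]([SH:2])=[O:3].O=C/[CH:1]=[CH:7]/c1ccco1`

`CO[CH2:7][C@H:1](C=O)[O:3][C:4](SC)=[S:2]>>CO/[CH:7]=[CH:1]/C=O.CS[C:4](=[O:3])[SH:2]`

The two reactions drawn here belong to one class: read from left to right, each is a Chugaev elimination.

In the 2-furyl member and the methoxy member alike, the reacting core is the same: a methyl xanthate whose oxygen O3 is bonded to C1, with the sulfur S2 double-bonded to C4 and a methylsulfanyl group also on C4. C1 carries a formyl group and is joined to C7, and C7 carries the hydrogen H7. In both reactions the bond H7-S2 forms, while H7-C7 and C1-O3 break. C7-C1 rises to a double bond, O3-C4 rises to a double bond, and C4-S2 drops to a single bond. At the transition state the reacting atoms form a ring of six atoms: H7, S2, C4, O3, C1 and C7. One group is changed between the two members, and it stands on C7, the carbon whose bond to H7 breaks: in the 2-furyl member C7 bears a furan ring through the ring carbon next to its oxygen, and in the methoxy member it bears a methoxy group through that group's oxygen. Each reaction gives two products. One is the same in both, a dithiocarbonate that keeps the methylsulfanyl group on C4 and carries the former H7 on S2. The other is an unsaturated aldehyde with the formyl group on C1 and the changed group on C7.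

Gaps of 1.0 kcal/mol or less are left uncalled; the barriers are given in electronic energy, in the gas phase; the two barriers have the same kind of zero: the reactant at its lowest located minimum; both levels use one set of geometries, optimised at B3LYP-D3(BJ)/def2-SVP. The barriers at B3LYP/def2-SVP are 37.3 kcal/mol for the 2-furyl member and 40.7 kcal/mol for the methoxy member; the gap is 3.4 kcal/mol, and the lower barrier is the 2-furyl member's. At B3LYP-D3(BJ)/def2-SVP one finds a barrier of 38.1 kcal/mol for the 2-furyl member and of 38.5 kcal/mol for the methoxy member, a gap of 0.4 kcal/mol: too close to call. The 2-furyl member's barrier moves by +0.8 kcal/mol from B3LYP/def2-SVP to B3LYP-D3(BJ)/def2-SVP, the methoxy member's by -2.2 kcal/mol; with its sign, as the methoxy member's barrier less the 2-furyl member's, the gap reads +3.4 kcal/mol and then +0.4 kcal/mol: a move of 3.0 kcal/mol. For the 124 pairs counted in this class, which 141 reactions make up, a barrier's move has a median size of 0.8 kcal/mol, a gap's move one of 1.1 kcal/mol, and eight of ten gaps move by no more than 2.4 kcal/mol; 84 of the pairs have a gap that is called at B3LYP/def2-SVP: at B3LYP-D3(BJ)/def2-SVP the order is kept in 59 of these, turned round in 1 and too close to call in 24; the class's count takes in this pair too. For a further pair of this class, the estimate of the gap at B3LYP-D3(BJ)/def2-SVP is the gap at B3LYP/def2-SVP, to within 2.4 kcal/mol in eight cases of ten; the barriers themselves move no further in this class: 0.8 kcal/mol in the median against 1.1 kcal/mol; what is counted is what the change of level does to a pair's gap, not the error of either level. Worked on this pair: a move of 3.0 kcal/mol, beyond the allowance of 2.4 kcal/mol; and the order that is called at B3LYP/def2-SVP cannot be called at B3LYP-D3(BJ)/def2-SVP.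

How often such an estimate holds was counted on some computed cases of the class; for further cases it may hold less often.

B3LYP-D3(BJ)/def2-SVP puts the barriers too low: on the same geometries ωB97M-V/def2-TZVP gives 45.4 kcal/mol for the 2-furyl member and 46.4 kcal/mol for the methoxy member.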